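`C1CC([CH2:1]/[CH:10]=[CH:3]\[CH:7]=[CH:9]/[CH:5]=[CH2:4])C1>>C1CC(/[CH:1]=[CH:10]/[CH:3]=[CH:7]\[CH:9]=[CH:5]/[CH3:4])C1`

`Fc1cc(F)cc([CH2:1]/[CH:10]=[CH:3]\[CH:7]=[CH:9]/[CH:5]=[CH2:4])c1>>Fc1cc(F)cc(/[CH:1]=[CH:10]/[CH:3]=[CH:7]\[CH:9]=[CH:5]/[CH3:4])c1`

Read from left to right, both reactions drawn here are of one class: each is a [1,7]-sigmatropic hydrogen shift.

One thing separates the two starting materials: the group on C1. In the cyclobutyl member it is a saturated four-membered carbon ring, joined to C1 through one ring carbon. In the 3,5-difluorophenyl member it is a benzene ring, joined to C1 through one ring carbon, with a fluorine on both ring carbons meta to that point of attachment.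

The rest of each molecule is a chain of seven carbons, running C1, C10, C3, C7, C9, C5, C4. C1 is a saturated carbon carrying two hydrogens, one of them H1. Three double bonds stand along the rest of the chain, at C10-C3, C7-C9 and C5-C4, alternating with single bonds, and C4 is the methylene end.

In both reactions H1 passes from one end of the chain to the other: H1-C1 breaks and H1-C4 forms. C1-C10, C3-C7 and C9-C5 each rise to a double bond, while C10-C3, C7-C9 and C5-C4 each drop to a single bond.

The changed group sits directly on C1, an atom of the breaking bond, and six chain bonds separate it from C4.

Each product is a chain with its three double bonds at C1-C10, C3-C7 and C9-C5, ending in a methyl group at C4, and its ring now hangs on the double-bond carbon C1.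

The geometries come from B3LYP-D3(BJ)/def2-SVP for both levels; all barriers here are electronic energies in the gas phase; no lower barrier is named where the two lie within 1.0 kcal/mol; either member's barrier starts from the reactant at its lowest located minimum.

For the cyclobutyl member the barrier at B3LYP-D3(BJ)/def2-SVP is 20.7 kcal/mol, for the 3,5-difluorophenyl member it is 18.1 kcal/mol, a gap of 2.6 kcal/mol with the 3,5-difluorophenyl member as the lower.

At ωB97M-V/def2-TZVP one finds a barrier of 26.9 kcal/mol for the cyclobutyl member and of 25.0 kcal/mol for the 3,5-difluorophenyl member; between the two lies a gap of 1.9 kcal/mol, the 3,5-difluorophenyl member being the lower.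

Going from B3LYP-D3(BJ)/def2-SVP to ωB97M-V/def2-TZVP, the barrier of the cyclobutyl member moves by +6.2 kcal/mol, that of the 3,5-difluorophenyl member by +6.9 kcal/mol; taken as the 3,5-difluorophenyl member's barrier less the cyclobutyl member's, the gap is -2.6 kcal/mol at B3LYP-D3(BJ)/def2-SVP and -1.9 kcal/mol at ωB97M-V/def2-TZVP, a move of 0.7 kcal/mol.

Across 164 counted pairs of 66 reactions in this class, by size, the median move is 6.2 kcal/mol for a barrier and 0.5 kcal/mol for a gap, and eight gaps of ten move by 0.8 kcal/mol or less; of the 102 pairs whose gap is called at B3LYP-D3(BJ)/def2-SVP, the order is kept at ωB97M-V/def2-TZVP by 79, turned round by none and too close to call for 23; this pair is among those counted.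

With a further pair of the class in view, take the gap at B3LYP-D3(BJ)/def2-SVP as the estimate of the gap at ωB97M-V/def2-TZVP, usually to within 0.8 kcal/mol; a single barrier is another matter: its median move, 6.2 kcal/mol, is at least twice the gap's, 0.5 kcal/mol; these numbers leave aside how near either level comes to the truth.

Worked on this pair: a move of 0.7 kcal/mol, within the 0.8 kcal/mol that eight of ten keep; the order of the two holds, with the 3,5-difluorophenyl member the lower at B3LYP-D3(BJ)/def2-SVP as at ωB97M-V/def2-TZVP.

How often such an estimate holds was counted on some computed cases of the class; for further cases it may hold less often.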